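Study notes for later me, one step, structures up front: `[CH2:5]=[NH+:1][CH2-:7].N#CC[C:8]1=[CH:6]CCCC1>>N#CC[C@:8]12CCCC[C@H:6]1[CH2:7][NH:1][CH2:5]2`.

The forecaster's first thought was that this ylide would be very reactive, because nothing on it would stabilize it. As drawn, from left to right, this step is a 1,3-dipolar cycloaddition of an azomethine ylide to an alkene. The group on the reacting carbon of the ring sits under the dipole's middle atom, and the ring that holds the reacting double bond points away from that atom. Partner A is `[CH2:5]=[NH+:1][CH2-:7]`, which bears N1, C5 and C7, and partner B is `N#CC[C:8]1=[CH:6]CCCC1`, which bears C6 and C8.

Reading the drawing: N1 stands between C5 and C7 and carries a hydrogen and the formal positive charge, while C7 carries the formal negative charge. In partner B the double bond joins C8 and C6 inside a six-membered ring. C8 bears the cyanomethyl group and C6 bears one hydrogen. The bonds C5-C8 and C7-C6 form, so C8 ends up quaternary. C8 and C6 end up shared between the six-membered ring and a new five-membered ring that also holds C5, N1 and C7.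

Back to the forecast, starting with the climb. The forecaster judged partner B to be an unactivated alkene that would offset the reactivity of the ylide. Its cyanomethyl group should withdraw only mildly through the methylene and should not conjugate. The forecaster reasoned that binding in the complex of the two partners would have to be given back as well. The forecaster inferred a figure for the barrier from those considerations.

Next, the two new bonds. The forecaster reasoned that the ylide would be symmetric and that any difference between the bonds should come from the alkene alone. C8 would become the more substituted end, so bonding there should develop slowly. C5-C8 was expected to be the longer of the two at the transition state, and C7-C6 should be further along.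

Then the look of the transition state. The forecaster argued that both partial bonds would still be long and that the alkene would be only partly pyramidalized. With that barrier to climb, the transition state should sit around the middle of the path.

Now the optimised geometry, one bond at a time. The saddle point has C5-C8 measuring 2.42 Å at the transition state. The forecast of 2.35 Å for C5-C8 is 0.07 Å shorter than the calculated value and counts as a hit. The second forming bond comes in with C7-C6 measuring 2.47 Å. The forecast of 2.15 Å for C7-C6 is 0.32 Å shorter than the calculated value. Side by side, C7-C6 at the transition state, 2.47 Å, is longer than C5-C8, 2.42 Å. In the finished ring the same two bonds show C5-C8 measuring 1.55 Å at the product end of the path and C7-C6 measuring 1.54 Å.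

Energies next. Here the level is ωB97M-V/def2-TZVP//B3LYP-D3(BJ)/def2-SVP in the gas phase, energies are told in electronic energy and a barrier is measured from the complex of the two partners, save where something else is named. What does it cost to bend the two partners into place? The electronic distortion energy of partner B at B3LYP-D3(BJ)/def2-SVP in the gas phase, 9.3 kcal/mol, is larger than that of partner A, 7.3 kcal/mol. Against those two costs stands an electronic interaction energy of -19.7 kcal/mol between the two distorted partners at the transition state at B3LYP-D3(BJ)/def2-SVP in the gas phase. Then the height of the saddle point itself. Keeping the structures of the saddle point and of the minima on both sides as B3LYP-D3(BJ)/def2-SVP gave them, the barrier in electronic energy above the complex of the two partners in the gas phase is 6.1 kcal/mol at B3LYP-D3(BJ)/def2-SVP, 5.0 kcal/mol at B3LYP-D3(BJ)/6-31G(d), 7.8 kcal/mol at M06-2X/def2-TZVP, 4.9 kcal/mol at PBE0-D3(BJ)/def2-SVP and 7.6 kcal/mol at ωB97M-V/def2-TZVP. The blind forecast of 16.0 kcal/mol for the barrier in electronic energy above the complex of the two partners at ωB97M-V/def2-TZVP//B3LYP-D3(BJ)/def2-SVP in the gas phase lies 8.4 kcal/mol over the calculated value. Across the whole path the calculation has a reaction energy of -63.1 kcal/mol in electronic energy between the minima at the two ends of the path at ωB97M-V/def2-TZVP//B3LYP-D3(BJ)/def2-SVP in the gas phase.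

How far along is the saddle point? Here the bond orders are of Wiberg's kind, in the IAO basis and the charges are IAO charges, at B3LYP-D3(BJ)/def2-SVP. The two forming bonds show a bond order of 0.27 for C5-C8 at the transition state and a bond order of 0.27 for C7-C6. The bonds of the partners themselves carry a bond order of 1.59 for C8-C6, a bond order of 1.32 for C5-N1 and a bond order of 1.37 for N1-C7. As progress, C5-C8 has made 27% of its change in bond order, and C7-C6 has made 26% of its change in bond order. On average the two forming bonds stand at 27% of their change in bond order. C5-C8 and C7-C6 are about equally far along at the transition state, with a synchronicity of 0.99 at the transition state.

Charge moves between the partners too: partner A has given up 0.14 e of charge at the transition state, and partner B has taken up 0.14 e of charge at the transition state. Atom by atom, the ylide carbon C5 carries a charge of -0.39 e on C5 at the reactant end of the path and a charge of -0.30 e on C5 at the transition state. Its counterpart C7 carries a charge of -0.37 e on C7 at the reactant end of the path and a charge of -0.27 e on C7 at the transition state. On the ring, C8 shows a charge of 0.00 e on C8 at the reactant end of the path and a charge of -0.02 e on C8 at the transition state. Its neighbour C6 shows a charge of -0.14 e on C6 at the reactant end of the path and a charge of -0.19 e on C6 at the transition state.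

Along the whole route, along the path the bonds change in one stage. As for where the saddle point lies on that route, the blind forecast that the transition state would be central does not hold: this is an early transition state.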